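`Cc1cc(C(C)C)c[n:9][c:4]1[N:8]=[N+:6]=[N-:5]`

A: The bond to make is N9-N5, and none is drawn as breaking: `Cc1cc(C(C)C)c[n:9][c:4]1[N:8]=[N+:6]=[N-:5]>>Cc1cc(C(C)C)c[n:9]2[c:4]1[n:8][n:6][n:5]2`.

B: Read the chain for me.

A: The azide stands on C4 and runs N8, N6, N5. N9 is the ring nitrogen bonded to C4, and N5 is the end of the chain. In the reactant N6 carries the formal plus charge and N5 the formal minus charge. The product is drawn with no formal charges and carries a new five-membered ring, fused to the six-membered ring. The methyl and isopropyl groups stay as drawn.

A: The step drawn here, read from left to right, is an azide-tetrazole ring closure.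

B: Then what is open? How high is the saddle point on the way to N9-N5? Which number do we call the barrier? How far does that number move with the kind of energy, and how far with the level? Where does the step end?

A: Let me fix the convention: the setting, unless another is named: electronic energy, ωB97M-V/def2-TZVP//B3LYP-D3(BJ)/def2-SVP, the gas phase, with a barrier measured from the reactant at its lowest located minimum. The saddle point lies at a barrier of 19.3 kcal/mol in electronic energy above the reactant at its lowest located minimum at ωB97M-V/def2-TZVP//B3LYP-D3(BJ)/def2-SVP in the gas phase.

B: Now go through the kinds of energy, starting with the vibrational term.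

A: Zero-point energy is the vibrational energy that a molecule keeps even at absolute zero. That term brings a barrier of 18.8 kcal/mol in electronic energy with zero-point energy above the reactant at its lowest located minimum at ωB97M-V/def2-TZVP//B3LYP-D3(BJ)/def2-SVP in the gas phase.

B: And enthalpy?

A: The calculation has a barrier of 18.2 kcal/mol in enthalpy above the reactant at its lowest located minimum at ωB97M-V/def2-TZVP//B3LYP-D3(BJ)/def2-SVP in the gas phase.

B: Free energy, with the harmonic treatment?

A: There the saddle point stands at a barrier of 19.7 kcal/mol in free energy (harmonic, 1 atm) above the reactant at its lowest located minimum at ωB97M-V/def2-TZVP//B3LYP-D3(BJ)/def2-SVP in the gas phase.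

B: What of the low modes?

A: Their treatment yields a barrier of 19.4 kcal/mol in free energy (low modes after Grimme, 1 atm) above the reactant at its lowest located minimum at ωB97M-V/def2-TZVP//B3LYP-D3(BJ)/def2-SVP in the gas phase.

B: Change the standard state, then.

A: The harmonic treatment has a barrier of 19.7 kcal/mol in free energy (harmonic, 1 M) above the reactant at its lowest located minimum at ωB97M-V/def2-TZVP//B3LYP-D3(BJ)/def2-SVP in the gas phase. The low-mode treatment has a barrier of 19.4 kcal/mol in free energy (low modes after Grimme, 1 M) above the reactant at its lowest located minimum at ωB97M-V/def2-TZVP//B3LYP-D3(BJ)/def2-SVP in the gas phase.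

B: Keep the structures and change the level. What comes out?

A: One set of structures, the saddle point and the minima on both sides as optimised at B3LYP-D3(BJ)/def2-SVP, gives a barrier in electronic energy above the reactant at its lowest located minimum in the gas phase of 19.6 kcal/mol at B3LYP-D3(BJ)/def2-SVP, 19.5 kcal/mol at B3LYP-D3(BJ)/def2-TZVP, 21.7 kcal/mol at M06-2X/6-311+G(d,p), 20.4 kcal/mol at M06-2X/6-31G(d) and 19.3 kcal/mol at ωB97M-V/def2-TZVP.

B: Set against the level that produced the geometries, how far does each one move?

A: Going from B3LYP-D3(BJ)/def2-SVP to B3LYP-D3(BJ)/def2-TZVP//B3LYP-D3(BJ)/def2-SVP, in electronic energy in the gas phase, moves the barrier, counted from the reactant at its lowest located minimum, by 0.1 kcal/mol: the two values count as about the same. Then, going from B3LYP-D3(BJ)/def2-SVP to M06-2X/6-31G(d)//B3LYP-D3(BJ)/def2-SVP, in electronic energy in the gas phase, moves the barrier, counted from the reactant at its lowest located minimum, by 0.8 kcal/mol: the two values count as about the same. Then, going from B3LYP-D3(BJ)/def2-SVP to M06-2X/6-311+G(d,p)//B3LYP-D3(BJ)/def2-SVP, in electronic energy in the gas phase, raises the barrier, counted from the reactant at its lowest located minimum, by 2.1 kcal/mol.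

B: Where does the step lead?

A: The ring closure shows a reaction energy that comes to -6.5 kcal/mol in electronic energy between the minima at the two ends of the path at ωB97M-V/def2-TZVP//B3LYP-D3(BJ)/def2-SVP in the gas phase. The geometry's own level shows a reaction energy that comes to -0.4 kcal/mol in electronic energy between the minima at the two ends of the path at B3LYP-D3(BJ)/def2-SVP in the gas phase.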